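What the forecaster could see: the structures, the bonds that change, the level, the medium and what was asked. What it could not see: any number of the calculation. The step as drawn:

`Fc1c(c(F)ccc1)-c1[c:2](nc(-c2cccnc2)c(n1CC(C)C)=O)[Cl:7].[NH:9]1CCCC1>>c1(c(c(ccc1)F)-c1[c:2]([NH+:9]2CCCC2)nc(c(n1CC(C)C)=O)-c1cccnc1)F.[Cl-:7]`

As drawn, the step is an attack by a neutral amine at a chlorine-bearing heteroaryl carbon.

The substrate has a six-membered ring with two nitrogens and a carbonyl group. C2 carries the chlorine and sits between a ring nitrogen and the carbon bearing the difluorophenyl group. N9 is the nitrogen of the pyrrolidine, and it carries one hydrogen. C2-N9 forms and C2-Cl7 breaks, which gives chloride and leaves N9 with a positive formal charge.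

The forecaster judged C2 to be only moderately electrophilic: the ring imine nitrogen and the carbonyl group should activate it, and the amide-like ring nitrogen should partly deactivate it. Pyrrolidine was thought to be a compact and strong nucleophile. The forecaster argued that charge separation would be costly in the gas phase. It reasoned that bringing two molecules together should cost free energy on top of the electronic barrier. The forecaster expected the transition state to be late in nitrogen attack, with C2-N9 nearly formed. C2-Cl7 should be clearly stretched, with chloride beginning to leave. The forecaster pictured the hydrogen on N9 leaning toward the departing chlorine in a weak contact that would give the main relief of the charge.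

Now the calculation. Behind energies and coordinates stands the neural network potential OrbMol v2. Energies are gas-phase free energy (1 atm, 298 K, low modes treated after Grimme), counted from the isolated molecules.

The amine's attack on C2 comes with a barrier of 44.2 kcal/mol. The blind forecast of 37.0 kcal/mol for the barrier lies 7.2 kcal/mol under the calculated value. The path was followed from a single starting conformer.

GFN2-xTB gave charges and Wiberg bond orders. How far have the two bonds changed? The computation gives a bond order of 0.60 for C2-N9 in the transition state beside a bond order of 0.68 for C2-Cl7.

Lengths next, nitrogen to begin with. The optimised structures give C2-N9 of length 1.45 Å at the product end and C2-N9 measuring 1.72 Å at the saddle. The forecast of 1.63 Å for C2-N9 is 0.09 Å shorter than the calculated value.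

On the chlorine side, the computed pair is C2-Cl7 measuring 1.74 Å in the path's first minimum and C2-Cl7 measuring 1.98 Å at the transition state. The forecast of 2.25 Å for C2-Cl7 is 0.27 Å longer than the calculated value. The potential was built to copy ωB97M-V in def2-TZVPD. The energy of the saddle point was lowered by three tenths of a kcal/mol, to match DFT on steps of this kind.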